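Notes to self on this step: `COc1ccc(/[N:3]=[CH:6]/[CH:7]=[CH:9]\[O:1][C:8](C)=O)cc1>>COc1ccc([N:3](/[CH:6]=[CH:7]\[CH:9]=[O:1])[C:8](C)=O)cc1`. N3-C8 forms and O1-C8 breaks, and those are the only bonds made or lost. C8 carries its methyl group and its carbonyl oxygen along, and the methoxy-substituted ring on N3 stays as drawn. The chain between N3 and O1 only reshuffles its bond orders. C6-C7 rises to a double bond and C9-O1 rises to a double bond. N3-C6 drops to a single bond and C7-C9 drops to a single bond. In the drawn product, N3 holds the ring, C8 and C6, and the chain ends in the carbonyl group of C9 and O1.

The step drawn here, read from left to right, is a 1,5-shift of an acyl group from oxygen to nitrogen.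

What I want straight in my head is what "the barrier" of this one saddle point means. How high is it? What becomes of the number when zero-point energy, enthalpy and free energy replace the bare electronic energy? How far does it depend on the method, with the geometries held fixed? And what does continuum solvent do to it?

Convention for everything below: barriers are counted from the reactant at its lowest located minimum; unless something else is named they are given in electronic energy, in the gas phase, at ωB97M-V/def2-TZVP//B3LYP-D3(BJ)/def2-SVP. Start from the bare number: the saddle point carries a 15.1 kcal/mol barrier in electronic energy above the reactant at its lowest located minimum at ωB97M-V/def2-TZVP//B3LYP-D3(BJ)/def2-SVP in the gas phase.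

Now through the kinds of energy, one term per stop. Zero-point energy goes in at the opening stop, and the saddle point then has a 15.0 kcal/mol barrier in electronic energy with zero-point energy above the reactant at its lowest located minimum at ωB97M-V/def2-TZVP//B3LYP-D3(BJ)/def2-SVP in the gas phase. The enthalpy comes next, with a 14.1 kcal/mol barrier in enthalpy above the reactant at its lowest located minimum at ωB97M-V/def2-TZVP//B3LYP-D3(BJ)/def2-SVP in the gas phase. Free energy is the following stop, with a 17.5 kcal/mol barrier in free energy (harmonic, 1 atm) above the reactant at its lowest located minimum at ωB97M-V/def2-TZVP//B3LYP-D3(BJ)/def2-SVP in the gas phase. Going from electronic energy to free energy (harmonic, 1 atm) at B3LYP-D3(BJ)/def2-SVP in the gas phase raises the barrier, counted from the reactant at its lowest located minimum, by 2.4 kcal/mol. Swapping the treatment of the low modes gives a 16.5 kcal/mol barrier in free energy (low modes after Grimme, 1 atm) above the reactant at its lowest located minimum at ωB97M-V/def2-TZVP//B3LYP-D3(BJ)/def2-SVP in the gas phase. Going from electronic energy to free energy (low modes after Grimme, 1 atm) at B3LYP-D3(BJ)/def2-SVP in the gas phase raises the barrier, counted from the reactant at its lowest located minimum, by 1.4 kcal/mol.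

The standard state of a free energy for a dissolved species is the chosen reference concentration at which that species is counted. Switching the standard state gives a 17.5 kcal/mol barrier in free energy (harmonic, 1 M) above the reactant at its lowest located minimum at ωB97M-V/def2-TZVP//B3LYP-D3(BJ)/def2-SVP in the gas phase. The low-mode version of that is a 16.5 kcal/mol barrier in free energy (low modes after Grimme, 1 M) above the reactant at its lowest located minimum at ωB97M-V/def2-TZVP//B3LYP-D3(BJ)/def2-SVP in the gas phase.

Next, hold the saddle point and both minima fixed and change only the method behind the energy. Side by side, the barrier in electronic energy above the reactant at its lowest located minimum in the gas phase, always with the saddle point and the minima on both sides as optimised at B3LYP-D3(BJ)/def2-SVP, comes to 12.8 kcal/mol at B3LYP-D3(BJ)/def2-SVP, 15.0 kcal/mol at B3LYP-D3(BJ)/def2-TZVP, 17.0 kcal/mol at M06-2X/def2-TZVP, 13.4 kcal/mol at ωB97X-D/def2-SVP and 15.1 kcal/mol at ωB97M-V/def2-TZVP. Going through them one at a time, set against B3LYP-D3(BJ)/def2-SVP, B3LYP-D3(BJ)/def2-TZVP//B3LYP-D3(BJ)/def2-SVP raises the barrier, counted from the reactant at its lowest located minimum, by 2.2 kcal/mol, both in electronic energy in the gas phase. For the next method, set against B3LYP-D3(BJ)/def2-SVP, M06-2X/def2-TZVP//B3LYP-D3(BJ)/def2-SVP raises the barrier, counted from the reactant at its lowest located minimum, by 4.1 kcal/mol, both in electronic energy in the gas phase. For the remaining one, set against B3LYP-D3(BJ)/def2-SVP, ωB97X-D/def2-SVP//B3LYP-D3(BJ)/def2-SVP moves the barrier, counted from the reactant at its lowest located minimum, by 0.5 kcal/mol, which counts as about the same, both in electronic energy in the gas phase.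

Continuum solvent comes in at the end, with two models for each of two solvents. Going from the gas phase to a conductor-like polarizable continuum model of acetonitrile at B3LYP-D3(BJ)/def2-SVP, in electronic energy, moves the barrier, counted from the reactant at its lowest located minimum, by 0.5 kcal/mol, which counts as about the same. Changing the model in that solvent, going from the gas phase to the SMD (solvation model based on density) continuum model of acetonitrile at B3LYP-D3(BJ)/def2-SVP, in electronic energy, moves the barrier, counted from the reactant at its lowest located minimum, by 0.6 kcal/mol, which counts as about the same. Changing the solvent, going from the gas phase to a conductor-like polarizable continuum model of toluene at B3LYP-D3(BJ)/def2-SVP, in electronic energy, moves the barrier, counted from the reactant at its lowest located minimum, by 0.2 kcal/mol, which counts as about the same. With the other model again, going from the gas phase to the SMD (solvation model based on density) continuum model of toluene at B3LYP-D3(BJ)/def2-SVP, in electronic energy, moves the barrier, counted from the reactant at its lowest located minimum, by 0.6 kcal/mol, which counts as about the same.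

Where does the step lead? The step has a reaction energy in electronic energy between the minima at the two ends of the path at B3LYP-D3(BJ)/def2-SVP in the gas phase that comes to -5.0 kcal/mol. It also has a reaction energy in electronic energy between the minima at the two ends of the path at ωB97M-V/def2-TZVP//B3LYP-D3(BJ)/def2-SVP in the gas phase that comes to -4.2 kcal/mol.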